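In `CS[c:4]1o[cH:6][cH:2][cH:8]1.N#Cc1cccc([CH:9]=[O:7])c1>>CS[C@:4]12O[C@H:6]([CH:2]=[CH:8]1)[C@H:9](c1cccc(C#N)c1)[O:7]2` two bonds have to be made, C6-C9 and C4-O7. C9 and O7 are the carbon and oxygen of the aldehyde group. C4 and C6 are the two ring carbons joined to the ring oxygen, and C4 carries the methylthio group. No bond is drawn as broken outright, but the drawing asks for more than the new links. C2-C8 rises to a double bond. C6-C2, C8-C4 and C9-O7 each drop to a single bond. The step drawn here, read from left to right, is a hetero-Diels-Alder reaction of a diene with a heterodienophile. At the transition state the reacting atoms form a ring of six atoms, and the shape is endo.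

Anyone quoting one barrier for this saddle point owes two answers. Which kind of energy is meant? Counted from which zero? Energies are given in electronic energy at ωB97M-V/def2-TZVP//B3LYP-D3(BJ)/def2-SVP in the gas phase and a barrier is counted from the separated molecules, unless something else is named. On that convention the step has a barrier of 19.3 kcal/mol at ωB97M-V/def2-TZVP//B3LYP-D3(BJ)/def2-SVP in the gas phase, in electronic energy, above the separated molecules.

What happens to that figure once zero-point energy enters? The step then shows a barrier of 20.7 kcal/mol at ωB97M-V/def2-TZVP//B3LYP-D3(BJ)/def2-SVP in the gas phase, in electronic energy with zero-point energy, above the separated molecules. The enthalpy of activation is the heat content of the saddle point minus that of the starting point, each with its vibrational and thermal terms included. For this step the calculation has a barrier of 19.9 kcal/mol at ωB97M-V/def2-TZVP//B3LYP-D3(BJ)/def2-SVP in the gas phase, in enthalpy, above the separated molecules.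

Free energy is the next thing to check, and the step stands at a barrier of 34.8 kcal/mol at ωB97M-V/def2-TZVP//B3LYP-D3(BJ)/def2-SVP in the gas phase, in free energy (harmonic, 1 atm), above the separated molecules. Does the handling of the low modes matter? Grimme's treatment brings a barrier of 35.5 kcal/mol at ωB97M-V/def2-TZVP//B3LYP-D3(BJ)/def2-SVP in the gas phase, in free energy (low modes after Grimme, 1 atm), above the separated molecules. And what of the standard state? That choice leads to a barrier of 32.9 kcal/mol at ωB97M-V/def2-TZVP//B3LYP-D3(BJ)/def2-SVP in the gas phase, in free energy (harmonic, 1 M), above the separated molecules. With Grimme's treatment it leads to a barrier of 33.6 kcal/mol at ωB97M-V/def2-TZVP//B3LYP-D3(BJ)/def2-SVP in the gas phase, in free energy (low modes after Grimme, 1 M), above the separated molecules.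

The zero is still open. The two partners can meet in a complex at the reactant end of the path, and that minimum is a starting point of its own. From there the step has a barrier of 25.6 kcal/mol at ωB97M-V/def2-TZVP//B3LYP-D3(BJ)/def2-SVP in the gas phase, in electronic energy, above the complex of the two partners. Free energy from the same minimum gives a barrier of 28.1 kcal/mol at ωB97M-V/def2-TZVP//B3LYP-D3(BJ)/def2-SVP in the gas phase, in free energy (low modes after Grimme, 1 atm), above the complex of the two partners. How far apart do the two zeros lie? Counted from the complex of the two partners the barrier in electronic energy at B3LYP-D3(BJ)/def2-SVP in the gas phase is 9.9 kcal/mol higher than counted from the separated molecules. One caution: in a basis of this size each partner borrows the other's basis functions once the two are close, which lowers the complex and the transition state by a few kcal/mol against the separated molecules (basis-set superposition).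

Where does the step lead? The path shows a reaction energy of 8.3 kcal/mol at ωB97M-V/def2-TZVP//B3LYP-D3(BJ)/def2-SVP in the gas phase, in electronic energy, between the minima at the two ends of the path. The path also shows a reaction energy of 17.1 kcal/mol at B3LYP-D3(BJ)/def2-SVP in the gas phase, in electronic energy, between the minima at the two ends of the path.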